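`Fc1cccc([C@@H:4]2[CH:9]=[CH:6][CH2:8]2)c1>>Fc1cccc(/[CH:4]=[CH:9]/[CH:6]=[CH2:8])c1`

`CC(C)(C)O[C@H:4]1[CH:9]=[CH:6][CH2:8]1>>CC(C)(C)O/[CH:4]=[CH:9]/[CH:6]=[CH2:8]`

Taken from left to right as drawn, each of the two reactions is an electrocyclic ring opening of a cyclobutene.

The single change between the two structures is the group on C4: a 3-fluorophenyl ring in the 3-fluorophenyl member, a tert-butoxy group in the tert-butoxy member. Left-hand side, in both: a cyclobutene carrying that group, with the ring running C4, C9, C6, C8 and back to C4. Note to self: the ring's double bond is C9-C6, and C8 is its methylene. Right-hand side, in both: an open-chain diene, the chain running C4, C9, C6, C8, with the group at the C4 end and a methylene at the C8 end. Changes, told once for both: C4-C8 breaks, so the ring is gone. C4-C9 rises to a double bond, C6-C8 rises to a double bond, and C9-C6 drops to a single bond. Where the group sits: on C4 on both sides, an atom whose bonds change and one end of the broken bond. In the 3-fluorophenyl member a ring carbon is bound to C4, and the fluorine stands meta to that carbon, further off. In the tert-butoxy member oxygen is bound to C4, and the tertiary carbon with its three methyls stands beyond that oxygen.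

The four numbers rest on the structures optimised at B3LYP-D3(BJ)/def2-SVP, on which the harmonic frequencies are computed at the same level; what is compared throughout is the reaction energy at B3LYP-D3(BJ)/def2-SVP in the gas phase; a reaction energy is, for both members, the difference between the reactant and the product, each at its lowest located minimum, left-hand side subtracted from right-hand side; lower means further towards the negative; at 1.0 kcal/mol or less apart, two reaction energies are too close to call; each free energy is that of ideal gases at 1 atm and 298.15 K.

The reaction energies in electronic energy are -16.9 kcal/mol (the 3-fluorophenyl member) and -17.0 kcal/mol (the tert-butoxy member), 0.1 kcal/mol from each other: no lower member is named.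

Taken in free energy, the reaction energy is -17.9 kcal/mol in the 3-fluorophenyl member's case and -19.1 kcal/mol in the tert-butoxy member's: a difference of 1.2 kcal/mol, and the tert-butoxy member lies lower.

The difference, the tert-butoxy member's reaction energy less the 3-fluorophenyl member's, is itself a reaction energy: that of a formal exchange, the tert-butoxy member's reaction run forwards and the 3-fluorophenyl member's run backwards.

The shifts from electronic energy to free energy are -1.0 kcal/mol (the 3-fluorophenyl member) and -2.1 kcal/mol (the tert-butoxy member): the difference goes from -0.1 kcal/mol to -1.2 kcal/mol, a change of 1.1 kcal/mol.

For 177 counted pairs from 120 reactions of the class, by size, reaction energies shift by 1.2 kcal/mol in the median and differences change by 0.4 kcal/mol; eight in ten differences change by no more than 0.7 kcal/mol; a lower member can be named in electronic energy in 114 pairs: in free energy the same member is lower in 108, the other in none, and the call is too close in 6; the pairs counted for the class include this pair.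

Given a further pair from this class, no correction is applied: the difference in electronic energy is taken over in free energy, and eight times out of ten that misses by 0.7 kcal/mol or less; in 108 of the 114 ranked pairs the lower member stays the same; one reaction energy alone shifts by 1.2 kcal/mol in the median, at least double the 0.4 kcal/mol of a difference; agreement between the two settings is counted; the accuracy of the harmonic treatment is a separate matter.

This pair's own difference changes by 1.1 kcal/mol between the two settings, outside the rule's 0.7 kcal/mol; in electronic energy no lower member can be named, while in free energy the tert-butoxy member lies lower.

How often such an estimate holds was counted on some computed cases of the class; for further cases it may hold less often.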